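The forecaster thought at once of a four-membered ring opening by a twist of its two ends in the same sense. What do the drawn structures themselves say? In `O[CH:4]1[CH:6]=[CH:7][CH:5]1O` four carbons make the ring, C4 and C5 each carry a hydroxy group, and the double bond lies between C6 and C7. In `O/[CH:4]=[CH:6]/[CH:7]=[CH:5]/O` the ring is gone. C4-C5 breaks. C4-C6 rises to a double bond, C6-C7 drops to a single bond, and C5-C7 rises to a double bond. The hydroxy groups end up on the two termini of an open chain.

How did the forecast go from there? The forecaster reasoned that both hydroxy groups would turn outward as the ring opens. It reasoned that an oxygen lone pair turning outward could mix with the empty orbital of the stretching bond. The forecaster expected this mixing to steady the transition state, so that the barrier should lie below the one it assumed for the ring without substituents. For the geometry, the forecaster pictured a ring caught midway in its opening, with the breaking bond expected to be stretched yet still holding. The forecaster judged that heat release and help from the lone pairs should keep the transition state from being late, and it concluded that the position would be central.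

What has to be known to test this? To begin with, the length of the breaking bond. The calculation gives C4-C5 at 1.59 Å at the reactant end of the path and C4-C5 at 2.09 Å at the transition state. Is this stationary point a true saddle? It carries a single imaginary frequency of 451i cm-1, and the path runs in one stage.

How far has the bonding changed at that point? A convention is needed here: the bond orders are of Wiberg's kind, in the IAO basis and the charges are IAO charges, at B3LYP-D3(BJ)/def2-SVP. The calculation gives a bond order of 0.50 for C4-C5 at the transition state, and C4-C5 has made 48% of its change in bond order. The two flanking bonds show a bond order of 1.27 for C4-C6 and a bond order of 1.27 for C5-C7, while the old double bond has a bond order of 1.60 for C6-C7. Does charge build up on the ends? The calculation puts 0.08 e on C4 at the reactant end of the path and 0.05 e on C4 at the transition state; its partner carries 0.08 e on C5 at the reactant end of the path and 0.05 e on C5 at the transition state.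

Only now the height of the climb. The convention comes once: unless something else is named, an energy here is an electronic energy at M06-2X/def2-TZVP on geometries from B3LYP-D3(BJ)/def2-SVP in the gas phase, and a barrier is counted from the minimum at the reactant end of the path. The calculation gives a barrier of 21.1 kcal/mol in electronic energy above the minimum at the reactant end of the path at M06-2X/def2-TZVP//B3LYP-D3(BJ)/def2-SVP in the gas phase. For the whole step it gives a reaction energy of -13.8 kcal/mol in electronic energy between the minima at the two ends of the path at M06-2X/def2-TZVP//B3LYP-D3(BJ)/def2-SVP in the gas phase.

Now the guesses, one by one. On the bond length: the blind forecast of 2.15 Å for C4-C5 at the transition state came out 0.06 Å too long, which counts as a hit. On the place of the saddle point along the path: the blind forecast that the transition state would be central holds: the transition state is central. On the energy: the blind forecast of 25.0 kcal/mol for the barrier in electronic energy above the minimum at the reactant end of the path at M06-2X/def2-TZVP//B3LYP-D3(BJ)/def2-SVP in the gas phase came out 3.9 kcal/mol too high.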